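`C[C:5](=[O:9])[N-:7][N+:2]#[C:4]c1ccccc1F`

Which bonds have to be made and broken among C4, O9, C5, N2 and N7 when `C[C:5](=[O:9])[N-:7][N+:2]#[C:4]c1ccccc1F>>C[c:5]1[o:9][c:4](-c2ccccc2F)[n:2][n:7]1` runs from left to right, and what barrier does the step carry?

As drawn, from left to right, this step is a ring closure of an N-acyl nitrile imine to a 1,3,4-oxadiazole.

One bond has to be made: C4-O9 forms. Three other bonds keep their atoms and change order. C5-O9 is the double bond of the carbonyl group in the reactant, and it drops to a single bond. N7-C5 is drawn as a single bond, and it rises to a double bond. C4-N2 is drawn as a triple bond, and it becomes a double bond.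

The reactant `C[C:5](=[O:9])[N-:7][N+:2]#[C:4]c1ccccc1F` is an open chain of five reacting atoms, running O9, C5, N7, N2, C4. Besides O9 and N7, C5 carries a methyl group. N7 bears the formal negative charge and has two neighbours, C5 and N2. N2 bears the formal positive charge and stands between N7 and C4. At one end of the chain, O9 is bonded to C5 alone. At the other end, C4 is bonded to N2 and to a phenyl ring that has fluorine on the carbon next to the point of attachment. The new bond therefore joins the two ends of the chain. The bond between the two nitrogens is a single bond on both sides as drawn.

The product `C[c:5]1[n:7][n:2][c:4](-c2ccccc2F)[o:9]1` has a new five-membered ring of O9, C4, N2, N7 and C5, and it carries no formal charges. C4 now bears O9 beside its fluorophenyl group, and C5 bears O9, N7 and its methyl group.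

Both barriers are electronic energies in the gas phase, counted from the reactant at its lowest located minimum, on geometries from B3LYP-D3(BJ)/def2-SVP.

The barrier of this step: 7.5 kcal/mol at B3LYP/def2-SVP; 6.3 kcal/mol at B3LYP-D3(BJ)/def2-SVP; the move, -1.2 kcal/mol.

In its class, 97 steps computed alike, the same change comes to -1.1 kcal/mol in the median and to between -1.2 kcal/mol and -0.8 kcal/mol in eight of ten: this step lies at the lower edge of that span.

What to allow for on a next step of this class computed alike: 0.3 kcal/mol around the barrier at B3LYP/def2-SVP with the class's median added, as in eight of ten or more of these steps.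

For this step the sum is 6.4 kcal/mol and the barrier at B3LYP-D3(BJ)/def2-SVP 6.3 kcal/mol: 0.1 kcal/mol apart, within the allowance; taken as it is, the barrier at B3LYP/def2-SVP misses that at B3LYP-D3(BJ)/def2-SVP by 1.2 kcal/mol; this step is itself among the 97 steps counted.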